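Start with what sits on the reacting atoms. The dipole `C[N-:1][N+:6]#[C:8]C(F)(F)F` has two ends: C8 carries the trifluoromethyl group, N1 carries a methyl group and the formal negative charge, and N6 lies between them with the formal positive charge. The alkene `N#C[C:5](C#N)=[CH2:4]` is just as lopsided as drawn: C5 holds both cyano groups, while C4 is a plain methylene end.

The two molecules can meet in two ways, and either way a five-membered ring results. On the substituted carbon at carbon path, C8-C5 forms and N1-C4 forms, which gives `C[N:1]1[CH2:4][C:5](C#N)(C#N)[C:8](C(F)(F)F)=[N:6]1`. On the substituted carbon at nitrogen path, C8-C4 forms and N1-C5 forms, which gives `CN1N=C(C(F)(F)F)CC1(C#N)C#N`. The drawn double bond of the alkene becomes a ring single bond in both products, and the N6-C8 triple bond of the dipole becomes a double bond.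

The forecaster reasoned that C8 is the nucleophilic end of the dipole, though it thought the trifluoromethyl group would dampen this somewhat. The forecaster pictured C4 as the electrophilic end of the alkene, and it thought that C5 could carry negative charge with the help of both cyano groups. The forecaster expected that the substituted carbon at nitrogen path would have the smaller barrier, with C8 attacking C4 and N1 then capturing C5. The opposite pairing would, in the forecaster's view, press the trifluoromethyl-bearing carbon against the dicyano carbon with no compensating stabilisation of charge. The gap should be clear but limited, since the forecaster thought that so reactive an alkene would bring both barriers down.

A word on conventions: what follows is electronic energy at ωB97M-V/def2-TZVP on geometries from B3LYP-D3(BJ)/def2-SVP in the gas phase wherever nothing else is named, with each barrier counted from the separated molecules. On the order of the two barriers, the blind forecast that the substituted carbon at nitrogen path would have the lower barrier holds: the barrier in electronic energy above the separated molecules at ωB97M-V/def2-TZVP//B3LYP-D3(BJ)/def2-SVP in the gas phase on the substituted carbon at carbon path, 3.4 kcal/mol, is higher than that on the substituted carbon at nitrogen path, -1.4 kcal/mol. As to the size of the difference: the blind forecast of 4.0 kcal/mol for the gap by which the substituted carbon at nitrogen path would lie below the other, both barriers taken in electronic energy above the separated molecules at ωB97M-V/def2-TZVP//B3LYP-D3(BJ)/def2-SVP in the gas phase, came out 0.8 kcal/mol too small, which counts as a hit.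

Now each saddle point in turn, where the reacting atoms form a ring of five atoms. One note on definitions: the bond orders are of Wiberg's kind, in the IAO basis, at B3LYP-D3(BJ)/def2-SVP. The optimised structure has lengths of 2.46 Å for C8-C5 and 2.16 Å for N1-C4 at the transition state of the substituted carbon at carbon path. There C8-C5 has made 18% of its change in bond order, and N1-C4 has made 30% of its change in bond order. The other saddle point shows lengths of 2.24 Å for C8-C4 and 2.86 Å for N1-C5 at the transition state of the substituted carbon at nitrogen path. In bond-order terms C8-C4 has made 23% of its change in bond order, while N1-C5 has made 7% of its change in bond order. On the sequence, at the transition state of the substituted carbon at nitrogen path, C8-C4 is further along than N1-C5. As for where the saddle points lie along the way, the transition state is early in both paths.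

Which product side lies where? In the calculation, the reaction energy in electronic energy between the separate, relaxed molecules of the two sides at ωB97M-V/def2-TZVP//B3LYP-D3(BJ)/def2-SVP in the gas phase on the substituted carbon at nitrogen path, -66.9 kcal/mol, is lower than that on the substituted carbon at carbon path, -64.1 kcal/mol. At the level of the geometries themselves, the barrier in electronic energy above the separated molecules at B3LYP-D3(BJ)/def2-SVP in the gas phase on the substituted carbon at nitrogen path, -7.4 kcal/mol, is lower than that on the substituted carbon at carbon path, -1.3 kcal/mol.

That leaves the verdict: the substituted carbon at nitrogen path is favoured over the substituted carbon at carbon path, of the paths computed, and the barrier in electronic energy above the separated molecules at ωB97M-V/def2-TZVP//B3LYP-D3(BJ)/def2-SVP in the gas phase of the substituted carbon at nitrogen path lies 4.8 kcal/mol below that of the substituted carbon at carbon path.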